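At the reactant end of the path there are two partners, and I start from the drawing: `[F:2][C:6][Cl:4].CCC[SiH:7](C)C>>CCC[Si:7](C)(C)[C@H:6]([F:2])[Cl:4]`. On the left, C6 carries only F2 and Cl4, so it has two neighbours. Si7, in the other partner, carries a propyl chain, two methyl groups and H7, so it has four. On the right, C6 has four neighbours: F2, Cl4, Si7 and the former H7. Those four are all different, and the drawing marks C6 as a stereocentre. Nothing leaves: every atom of the two partners is found in the single molecule on the right.

The step drawn here, read from left to right, is an insertion of a singlet carbene into the Si-H bond of a hydrosilane.

Any chemist can list the changes from that drawing. Two bonds form, C6-Si7 and C6-H7, and one breaks, Si7-H7. H7 changes partner from Si7 to C6, and Si7 keeps its three carbon groups. F2 and Cl4 are drawn on C6 on both sides. All three changes involve the same three atoms. Those atoms are C6, Si7 and H7.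

Two ground rules cover every number from here on. The level is B3LYP-D3(BJ)/def2-SVP in the gas phase, the energies are given in electronic energy and a barrier is counted from the complex of the two partners, unless something else is named. Charges are IAO charges and bond orders are Wiberg bond orders in the IAO basis.

Now for the path itself. Look at the distances from C6 to Si7 and to H7, and at the bond from Si7 to H7. 26% into the stretch of the path in which the bonds change, the electronic energy at B3LYP-D3(BJ)/def2-SVP in the gas phase stands at 3.2 kcal/mol above the complex of the two partners; C6-Si7 is 2.76 Å long (bond order 0.12), C6-H7 is 2.04 Å long (0.12), Si7-H7 is 1.50 Å long (0.79).

Where does the transition state lie? The transition state comes at 61% of the stretch of the path in which the bonds change. How high is the climb to reach it? The calculation gives a barrier that comes to 5.8 kcal/mol above the complex of the two partners, in electronic energy at B3LYP-D3(BJ)/def2-SVP in the gas phase. Beside that stands a barrier that comes to 6.6 kcal/mol above the complex of the two partners, in electronic energy at ωB97M-V/def2-TZVP//B3LYP-D3(BJ)/def2-SVP in the gas phase.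

What do C6-Si7, C6-H7 and Si7-H7 look like at that point? 61% into the stretch of the path in which the bonds change, the electronic energy at B3LYP-D3(BJ)/def2-SVP in the gas phase stands at 5.8 kcal/mol above the complex of the two partners; C6-Si7 is 2.34 Å long (bond order 0.32), C6-H7 is 1.70 Å long (0.34), Si7-H7 is 1.56 Å long (0.58).

Is this transition state early or late? At the transition state the three forming and breaking bonds stand, on average, at 36% of their change in bond order; under 40% counts as early and over 60% as late, so it is early; the per cent of the stretch measures something else, the place on the way. The path has a single stage.

Past the transition state, look again at H7 and at the two atoms C6 and Si7. 75% into the stretch of the path in which the bonds change, the electronic energy at B3LYP-D3(BJ)/def2-SVP in the gas phase stands at 3.0 kcal/mol above the complex of the two partners; C6-Si7 is 2.17 Å long (bond order 0.47), C6-H7 is 1.40 Å long (0.62), Si7-H7 is 1.69 Å long (0.32). The point at 75% of that stretch is not the path's end: its energy stands 74.0 kcal/mol above the minimum at the product end of the path. In the calculation, the whole step comes with a reaction energy of -71.0 kcal/mol between the minima at the two ends of the path, in electronic energy at B3LYP-D3(BJ)/def2-SVP in the gas phase.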